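Ring closure notes. What sits on the reacting atoms, straight from the drawing: `CC(=O)c1ccc([C:6](/[CH:2]=[CH:3]\[CH:8]=[CH2:1])=[CH2:4])cc1>>CC(=O)c1ccc([C:6]2=[CH:2][CH:3]=[CH:8][CH2:1][CH2:4]2)cc1`. C1 and C4 are bare methylene ends. C4 is bonded to C6, and C6 carries a phenyl ring with an acetyl group at its para position. C1 is bonded to C8, which bears one hydrogen. C2 and C3 link C6 to C8, and their double bond has C6 and C8 on the same side. C1-C4 forms. C6-C4 drops to a single bond, C1-C8 drops to a single bond, and C3-C2 drops to a single bond. C2-C6 rises to a double bond, and C8-C3 rises to a double bond. The drawn product has a six-membered ring with the aryl group still attached.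

The step drawn here, read from left to right, is a 6 pi electrocyclic ring closure.

The forecaster reasoned that an aryl group on an internal carbon should have little direct effect on the barrier. It also judged the distant acetyl group to be a spectator. It expected a barrier slightly above that of an unsubstituted hexatriene closure, because the lowest reactant minimum would be an extended conformer and the aryl group would hamper the folded transition structure. The forecaster reasoned that trading a weak pi bond for a stronger sigma bond should make the step clearly downhill. It expected the influence of the aryl group on the reaction energy to largely cancel, and it expected the loss of some extended conjugation to offset part of the gain.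

Now the energies. Energies are given in electronic energy at ωB97M-V/def2-TZVP//B3LYP-D3(BJ)/def2-SVP in the gas phase and a barrier is counted from the reactant at its lowest located minimum, unless something else is named. For this closure, the calculation gives a barrier of 27.1 kcal/mol above the reactant at its lowest located minimum, in electronic energy at ωB97M-V/def2-TZVP//B3LYP-D3(BJ)/def2-SVP in the gas phase. The blind forecast of 31.0 kcal/mol for the barrier in electronic energy above the reactant at its lowest located minimum at ωB97M-V/def2-TZVP//B3LYP-D3(BJ)/def2-SVP in the gas phase turned out 3.9 kcal/mol too high.

A second starting point comes with the path itself, and the count from there yields a barrier of 23.2 kcal/mol above the minimum at the reactant end of the path, in electronic energy at ωB97M-V/def2-TZVP//B3LYP-D3(BJ)/def2-SVP in the gas phase.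

Next, the method. Keeping the structures of the saddle point and of the minima on both sides as B3LYP-D3(BJ)/def2-SVP gave them, the barrier in electronic energy above the reactant at its lowest located minimum in the gas phase is 24.0 kcal/mol at B3LYP-D3(BJ)/def2-SVP, 24.0 kcal/mol at B3LYP-D3(BJ)/6-31G(d), 26.8 kcal/mol at M06-2X/def2-TZVP, 27.2 kcal/mol at ωB97X-D/6-311+G(d,p) and 27.1 kcal/mol at ωB97M-V/def2-TZVP. The first comparison stays within one functional: from B3LYP-D3(BJ)/def2-SVP to B3LYP-D3(BJ)/6-31G(d)//B3LYP-D3(BJ)/def2-SVP the barrier, counted from the reactant at its lowest located minimum, moves by 0.0 kcal/mol: the two values count as about the same; both barriers are in electronic energy in the gas phase. The second changes functional and basis set together: with B3LYP-D3(BJ)/def2-SVP as the reference, M06-2X/def2-TZVP//B3LYP-D3(BJ)/def2-SVP gives a barrier, counted from the reactant at its lowest located minimum, that is 2.8 kcal/mol higher, in electronic energy in the gas phase. The third changes both as well: with B3LYP-D3(BJ)/def2-SVP as the reference, ωB97X-D/6-311+G(d,p)//B3LYP-D3(BJ)/def2-SVP gives a barrier, counted from the reactant at its lowest located minimum, that is 3.2 kcal/mol higher, in electronic energy in the gas phase.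

Solvent models come last. At B3LYP-D3(BJ)/def2-SVP, in electronic energy, a conductor-like polarizable continuum model of toluene in place of the gas phase moves the barrier, counted from the reactant at its lowest located minimum, by 0.2 kcal/mol: the two values count as about the same. With the other toluene model, at B3LYP-D3(BJ)/def2-SVP, in electronic energy, the SMD (solvation model based on density) continuum model of toluene in place of the gas phase lowers the barrier, counted from the reactant at its lowest located minimum, by 1.1 kcal/mol. Acetonitrile starts the same way: at B3LYP-D3(BJ)/def2-SVP, in electronic energy, a conductor-like polarizable continuum model of acetonitrile in place of the gas phase moves the barrier, counted from the reactant at its lowest located minimum, by 0.3 kcal/mol: the two values count as about the same. The second acetonitrile model completes the set: at B3LYP-D3(BJ)/def2-SVP, in electronic energy, the SMD (solvation model based on density) continuum model of acetonitrile in place of the gas phase lowers the barrier, counted from the reactant at its lowest located minimum, by 1.3 kcal/mol.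

Last, where the step leads. The closure comes with a -22.7 kcal/mol reaction energy between the reactant and the product, each at its lowest located minimum, in electronic energy at ωB97M-V/def2-TZVP//B3LYP-D3(BJ)/def2-SVP in the gas phase. The blind forecast of -18.0 kcal/mol for the reaction energy in electronic energy between the reactant and the product, each at its lowest located minimum at ωB97M-V/def2-TZVP//B3LYP-D3(BJ)/def2-SVP in the gas phase turned out 4.7 kcal/mol too high. The path itself has a -26.7 kcal/mol reaction energy between the minima at the two ends of the path, in electronic energy at ωB97M-V/def2-TZVP//B3LYP-D3(BJ)/def2-SVP in the gas phase. The geometry's method shows a -27.3 kcal/mol reaction energy between the minima at the two ends of the path, in electronic energy at B3LYP-D3(BJ)/def2-SVP in the gas phase.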